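The bonds to be made and broken carry their atom labels in `N#CCC(=O)[N:5]=[S@@:4](c1ccccc1)[CH2:7][CH3:1]>>[CH2:1]=[CH2:7].N#CCC(=O)[NH:5][S:4]c1ccccc1`. The step drawn here, read from left to right, is a syn elimination of a sulfilimine over five centres, the nitrogen taking the beta hydrogen, giving an alkene and a sulfenamide. The sulfilimine `[CH3:1][CH2:7][S@@:4](=[N:5]C(=O)CC#N)c1ccccc1` has three groups on S4: an ethyl group attached through C7, a phenyl ring, and N5, which the drawing joins to S4 by a double bond. S4 is drawn with a defined configuration. N5 bears no hydrogen in the reactant; its substituent is an acyl group whose carbonyl carbon is joined to a methylene carbon bearing the cyano group. C7 is a methylene carbon, and C1 is the methyl end of the ethyl group, with H1 as one of its three hydrogens. H1 passes from C1 to N5: H1-C1 breaks and the new bond H1-N5 forms. In the same step C7-S4 breaks, and C1-C7 rises to a double bond in the alkene `[CH2:1]=[CH2:7]`. The sulfenamide `N#CCC(=O)[NH:5][S:4]c1ccccc1` has N5 bonded to the former H1, the carbonyl carbon and S4, with the bond between nitrogen and sulfur drawn as a single bond. S4 in this product carries two substituents, N5 and the phenyl ring, and is drawn with no configuration. A barrier is counted from the reactant at its lowest located minimum; the level is B3LYP-D3(BJ)/def2-SVP throughout, and the kind of energy is electronic; the structures are the gas-phase ones throughout, and a solvent model is laid on them in single-point calculations. In the gas phase this step's barrier is 25.5 kcal/mol; in a conductor-like polarizable continuum model of acetonitrile it is 26.8 kcal/mol, and the shift is +1.3 kcal/mol. Looking at all 75 counted steps of this class, the shifts centre on a median of +3.2 kcal/mol, with eight of ten inside +1.2 kcal/mol to +4.6 kcal/mol; this step belongs to those counted and lies within that span. When a further step of the class is taken up, its barrier in the gas phase plus 3.2 kcal/mol stands for the one in the conductor-like model of acetonitrile, in most cases within 2.0 kcal/mol (so far does the span reach from its median); the margin takes up the spread of the shift: how near a continuum model comes to a real solvent is another matter; more than half of the median shift is margin here (2.0 kcal/mol of 3.2 kcal/mol): the direction carries to a further step, the size much less so. Carried out on this step, the rule gives 25.5 kcal/mol plus 3.2 kcal/mol, that is 28.7 kcal/mol; the barrier computed in the conductor-like model of acetonitrile is 26.8 kcal/mol; the gap, 1.9 kcal/mol, lies inside the margin; without the 3.2 kcal/mol of the rule the gap is 1.3 kcal/mol, the smaller of the two: here the 3.2 kcal/mol takes the estimate further off.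

How often such an estimate holds was counted on some computed cases of the class; for further cases it may hold less often.

B3LYP-D3(BJ)/def2-SVP puts this step's gas-phase barrier too low: on the same geometries ωB97M-V/def2-TZVP gives 36.2 kcal/mol.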